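Let us start with what is drawn. The diene `[CH2:4]=[CH:1][C:2](=[CH2:7])OC` carries a methoxy group on C2, an inner carbon, with C4 and C7 as its methylene ends. The alkene partner `[CH2:3]=[CH:8]C=O` bears a formyl group on C8, and C3 is its free methylene end. In the product `CO[C:2]1=[CH:1][CH2:4][CH2:3][C@@H:8](C=O)[CH2:7]1` a ring of six atoms is drawn. C4-C3 forms and C7-C8 forms. C1-C2 rises to a double bond. C4-C1 drops to a single bond, and C2-C7 and C3-C8 each drop to a single bond as well. The saddle point is the exo one, with the formyl group s-cis to the reacting C3-C8 double bond.

What would one expect without a computer? The forecaster reasoned that the methoxy oxygen pushes electron density into the diene and that the formyl group pulls it out of the alkene. It reasoned that this pairing should bring the barrier below that of an unsubstituted diene with the same enal. For the reaction energy, the forecaster argued that two pi bonds traded for two sigma bonds should release a good deal of energy, and that the enol ether stabilisation would be kept in the product.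

Now we need a convention: the level is ωB97M-V/def2-TZVP//B3LYP-D3(BJ)/def2-SVP in the gas phase and the energies are given in electronic energy, unless something else is named; a barrier is counted from the separated molecules. For the climb to the saddle point we write down a barrier of 20.3 kcal/mol in electronic energy above the separated molecules at ωB97M-V/def2-TZVP//B3LYP-D3(BJ)/def2-SVP in the gas phase. The blind forecast of 14.0 kcal/mol for the barrier in electronic energy above the separated molecules at ωB97M-V/def2-TZVP//B3LYP-D3(BJ)/def2-SVP in the gas phase came out 6.3 kcal/mol too low. On the other side of the hill, the blind forecast of -40.0 kcal/mol for the reaction energy in electronic energy between the separate, relaxed molecules of the two sides at ωB97M-V/def2-TZVP//B3LYP-D3(BJ)/def2-SVP in the gas phase came out 5.4 kcal/mol too high.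

Next we walk through the kinds of energy. With vibrations at rest included, going from electronic energy to electronic energy with zero-point energy at B3LYP-D3(BJ)/def2-SVP in the gas phase raises the barrier, counted from the separated molecules, by 1.8 kcal/mol. Then the thermal part: going from electronic energy to enthalpy at B3LYP-D3(BJ)/def2-SVP in the gas phase moves the barrier, counted from the separated molecules, by 1.0 kcal/mol, which counts as about the same. The free energy comes as a barrier of 34.8 kcal/mol in free energy (harmonic, 1 atm) above the separated molecules at ωB97M-V/def2-TZVP//B3LYP-D3(BJ)/def2-SVP in the gas phase. After Grimme, each vibration's entropy is blended between a harmonic oscillator and a free rotor, leaning toward the rotor as the vibration softens, while zero-point energy and enthalpy stay harmonic. With that treatment we have a barrier of 35.2 kcal/mol in free energy (low modes after Grimme, 1 atm) above the separated molecules at ωB97M-V/def2-TZVP//B3LYP-D3(BJ)/def2-SVP in the gas phase. Changing the standard state as well leaves a barrier of 33.4 kcal/mol in free energy (low modes after Grimme, 1 M) above the separated molecules at ωB97M-V/def2-TZVP//B3LYP-D3(BJ)/def2-SVP in the gas phase.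

Now the same geometries at other levels: the barrier in electronic energy above the separated molecules in the gas phase, always with the saddle point and the minima on both sides as optimised at B3LYP-D3(BJ)/def2-SVP, comes to 12.6 kcal/mol at B3LYP-D3(BJ)/def2-SVP, 15.3 kcal/mol at M06-2X/6-31G(d), 18.8 kcal/mol at ωB97X-D/6-311+G(d,p) and 20.3 kcal/mol at ωB97M-V/def2-TZVP. Finally the media. Going from the gas phase to the SMD (solvation model based on density) continuum model of toluene at B3LYP-D3(BJ)/def2-SVP, in electronic energy, moves the barrier, counted from the separated molecules, by 0.2 kcal/mol, which counts as about the same. For the other solvent, going from the gas phase to the SMD (solvation model based on density) continuum model of acetonitrile at B3LYP-D3(BJ)/def2-SVP, in electronic energy, moves the barrier, counted from the separated molecules, by 0.1 kcal/mol, which counts as about the same.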